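What barrier does this step have at each of three levels of theory?

In `COC[c:2]1nc[cH:8][n:1][n:3]1`, a six-membered ring with three nitrogens, the methoxymethyl group sits on C2, which is bonded to N3 and to the third ring nitrogen. C8 carries a hydrogen and is bonded to N1, and N1 and N3 are bonded to each other. In `CO[C:9]#[CH:6]` the methoxy group sits on C9, one end of the triple bond, and C6, the other end, carries a hydrogen. The step as drawn is `COC[c:2]1nc[cH:8][n:1][n:3]1.CO[C:9]#[CH:6]>>COC[c:2]1nc[cH:8][cH:6][c:9]1OC.[N:1]#[N:3]`. Reading the two sides, C2-C9 and C8-C6 are new bonds, while C2-N3 and N1-C8 break. The carbon bearing the methoxymethyl group stands next to the carbon bearing the methoxy group in the six-membered ring of `COCc1ncccc1OC`, and N1 and N3 leave as `N#N`.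

As drawn, from left to right, this step is a Diels-Alder reaction of a triazine or pyridazine with an alkyne in which dinitrogen leaves in the same kinetic step. From the saddle point the path followed at this level leads down to the aromatic ring and dinitrogen and passes the bicyclic adduct's geometry without stopping at a minimum.

The saddle point and the minima on both sides of it were optimised at B3LYP-D3(BJ)/def2-SVP, the geometry's own level, and each of the two other levels is a single point on those geometries. How high is the barrier at each level? What does the reaction energy come to? By how much does each single point differ from the geometry's own level?

Unless the sentence names something else, read every energy as electronic energy at B3LYP-D3(BJ)/def2-SVP in the gas phase and every barrier as measured from the separated molecules. The starting figure for the saddle point is an 18.7 kcal/mol barrier above the separated molecules, in electronic energy at B3LYP-D3(BJ)/def2-SVP in the gas phase. The first single point yields a 22.7 kcal/mol barrier above the separated molecules, in electronic energy at ωB97M-V/def2-TZVP//B3LYP-D3(BJ)/def2-SVP in the gas phase. The second single point yields a 24.4 kcal/mol barrier above the separated molecules, in electronic energy at ωB97X-D/6-311+G(d,p)//B3LYP-D3(BJ)/def2-SVP in the gas phase.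

Now the reaction energies, taken in the same sequence. The calculation starts from a reaction energy that comes to -107.5 kcal/mol between the separate, relaxed molecules of the two sides, in electronic energy at B3LYP-D3(BJ)/def2-SVP in the gas phase. The first single point yields a reaction energy that comes to -109.6 kcal/mol between the separate, relaxed molecules of the two sides, in electronic energy at ωB97M-V/def2-TZVP//B3LYP-D3(BJ)/def2-SVP in the gas phase. The second single point yields a reaction energy that comes to -108.3 kcal/mol between the separate, relaxed molecules of the two sides, in electronic energy at ωB97X-D/6-311+G(d,p)//B3LYP-D3(BJ)/def2-SVP in the gas phase.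

There remain the shifts of the barrier against the geometry's own level, again in the same sequence. Going from B3LYP-D3(BJ)/def2-SVP to ωB97M-V/def2-TZVP//B3LYP-D3(BJ)/def2-SVP, in electronic energy in the gas phase, raises the barrier, counted from the separated molecules, by 4.0 kcal/mol. Going from B3LYP-D3(BJ)/def2-SVP to ωB97X-D/6-311+G(d,p)//B3LYP-D3(BJ)/def2-SVP, in electronic energy in the gas phase, raises the barrier, counted from the separated molecules, by 5.7 kcal/mol.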